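Begin with what the forecaster could see, and what it could not. It saw the structures, the bonds that change, the level and the medium. It saw no number of the calculation. Sit in the same seat for a moment and look at the reaction as drawn: `C[C:8]#[N+:3][CH2-:5].COC[C:6]#[CH:1]>>COC[C:6]1=[CH:1][CH2:5][N:3]=[C:8]1C`.

The step drawn here, read from left to right, is a 1,3-dipolar cycloaddition of a nitrile ylide to an alkyne.

Partner A is `[CH2-:5][N+:3]#[C:8]C`, which bears N3, C5 and C8, and partner B is `[CH:1]#[C:6]COC`, which bears C1 and C6.

Read the left side first. In partner A, C8 carries a methyl group and is triple-bonded to N3, which has a positive formal charge. N3 is bonded to C5, a methylene end with a negative formal charge. In partner B, a triple bond joins C6 and C1. C1 is the terminal carbon with its hydrogen, and C6 carries the methoxymethyl group.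

Now the right side. C5-C1 forms, and C8-C6 forms. C6-C1 and N3-C8 each drop to a double bond in the drawn product. The product is a five-membered ring. The methyl group stays on C8, and the methoxymethyl group stays on C6.

What can you say from that alone? The forecaster reasoned that the negative charge on C5 would lie in a high filled orbital. It reasoned that the main interaction would be donation from the dipole into the empty orbital of the alkyne. The forecaster argued that a strongly exothermic ring formation and a nucleophilic dipole should keep the barrier low, and it guessed a figure for the height above the separated molecules. The saddle point was expected to lie early along the path.

What about the two forming bonds, one against the other? The forecaster reasoned that C5 would carry the reactivity. It argued that C8 would have to bend out of its linear arrangement during bonding. From this it expected C5-C1 to be clearly shorter than C8-C6 at the transition state, and it guessed a length for each.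

Now open the calculation. The saddle point carries a single imaginary frequency of 328i cm-1, and the path runs in one stage. Look at what moves in that mode. C8-C6 makes up 28% of the stretching of the two forming bonds in the imaginary mode, and C5-C1 makes up 72% of the stretching of the two forming bonds in the imaginary mode.

Next, the forming bonds, one at a time. The optimised structure has C8-C6 at 2.48 Å at the transition state. The forecast of 2.55 Å for C8-C6 came out 0.07 Å too long, which counts as a hit. On the other bond the same structure shows C5-C1 at 2.47 Å. The forecast of 2.30 Å for C5-C1 came out 0.17 Å too short. And where do these lengths end up? The path closes with C8-C6 at 1.49 Å at the product end of the path and C5-C1 at 1.50 Å.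

How far have the bonds come at the saddle point? To answer that you need the terms: by bond order is meant the Wiberg bond order in the IAO basis, by charge the IAO charge, at B3LYP-D3(BJ)/def2-SVP. You find a bond order of 0.19 for C8-C6 at the transition state and a bond order of 0.21 for C5-C1. Two neighbouring bonds can be read at that point as well, with a bond order of 2.65 for C6-C1 and a bond order of 1.47 for C5-N3. Put as progress, C8-C6 has made 17% of its change in bond order, and C5-C1 has made 20% of its change in bond order. Over the pair, the two forming bonds have made 18% of their change in bond order on average. The blind forecast that the transition state would be early holds: the transition state is early. As for the two bonds against each other, at the transition state, C5-C1 and C8-C6 are about equally far along.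

What passes between the partners? Take the frontier orbitals. Partner A has the HOMO of partner A at -5.3 eV at B3LYP-D3(BJ)/def2-SVP and the LUMO of partner A at -0.1 eV at B3LYP-D3(BJ)/def2-SVP. Partner B has the HOMO of partner B at -7.4 eV at B3LYP-D3(BJ)/def2-SVP and the LUMO of partner B at 0.6 eV at B3LYP-D3(BJ)/def2-SVP. Across the pair, the gap from the HOMO of partner A to the LUMO of partner B at B3LYP-D3(BJ)/def2-SVP, 5.9 eV, is smaller than the gap from the HOMO of partner B to the LUMO of partner A at B3LYP-D3(BJ)/def2-SVP, 7.2 eV. At the saddle point, partner A has given up 0.12 e of charge at the transition state, and partner B has taken up 0.12 e of charge at the transition state.

Turn to energy, and fix the terms first: what follows is electronic energy at ωB97M-V/def2-TZVP on geometries from B3LYP-D3(BJ)/def2-SVP in the gas phase, with each barrier counted from the separated molecules, wherever nothing else is named. What does it cost to bend each partner into shape? The electronic distortion energy of partner B at B3LYP-D3(BJ)/def2-SVP in the gas phase, 5.5 kcal/mol, is smaller than that of partner A, 9.3 kcal/mol. Between the bent partners the calculation finds an electronic interaction energy of -11.3 kcal/mol between the two distorted partners at the transition state at B3LYP-D3(BJ)/def2-SVP in the gas phase. Over the whole step there is a reaction energy of -98.5 kcal/mol at ωB97M-V/def2-TZVP//B3LYP-D3(BJ)/def2-SVP in the gas phase, in electronic energy, between the separate, relaxed molecules of the two sides.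

How high is the saddle point, then? A first figure is a 3.4 kcal/mol barrier at B3LYP-D3(BJ)/def2-SVP in the gas phase, in electronic energy, above the separated molecules. The second figure is a 5.9 kcal/mol barrier at ωB97M-V/def2-TZVP//B3LYP-D3(BJ)/def2-SVP in the gas phase, in electronic energy, above the separated molecules. The blind forecast of 9.0 kcal/mol for the barrier in electronic energy above the separated molecules at ωB97M-V/def2-TZVP//B3LYP-D3(BJ)/def2-SVP in the gas phase came out 3.1 kcal/mol too high.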